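Here is the step: `[Rh+2:3]<-1<-2<-3<-4(<-[n:6]5c(C(Cl)(Cl)Cl)nc6c(cccc6)c5-c5ccc6ccccc6[cH:1]5)(<-[cH]5[cH]4[cH]1[cH-]3[cH]25)[O:4]C(C)=[O:5]>>[Rh+2:3]<-1<-2<-3<-45(<-[n:6]6c(c7ccccc7nc6C(Cl)(Cl)Cl)-c6ccc7c(cccc7)[c:1]56)(<-[O:4]=C([OH:5])C)<-[cH]5[cH]1[cH]4[cH]2[cH-]53`. Start at the far end, at the trichloromethyl group. It sits on a quinazoline ring, on the carbon between the ring nitrogens. Step along that ring and you reach N6, which lends electrons to Rh3. The ring carbon on the other side of N6 carries a naphthalene unit, and beside the attachment point of that unit you find C1, still holding H1. You have now walked from the outer group to the metal.

As drawn, the step is a metalation of an aromatic carbon by rhodium, with the proton passed to a bound carboxylate. Which atoms take part? By the drawing, Rh3-C1 and H1-O5 form, and C1-H1 breaks. A neural network potential named OrbMol v2 gave both geometries and energies. What else sits on the metal? The ligands on Rh3 at the start include cyclopentadienyl and acetate. In the end drawing, Rh3, N6, the ring carbon bearing the naphthalene unit, its partner in that unit and C1 close a new ring, and the acetic acid stays on Rh3 through O4.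

Now for what the drawing leaves open. Where is C1 before anything happens? It is not drawn, but at the start C1 is in contact with Rh3. What is the total charge? The complex is a cation with one charge, taken without a counterion. Where does the count begin? Opening the carboxylate chelate comes before this step and is not in the barrier.

Next, follow the shape through the three points. How does the metal reach the carbon? Rh3-C1 stands at 2.19 Å at the saddle point, against 2.46 Å in the first minimum and 2.03 Å in the second minimum. And the travelling hydrogen? In the first minimum C1-H1 is 1.08 Å, at the transition state 1.33 Å. H1-O5 is 1.28 Å at the transition state and 0.98 Å in the second minimum. What line does it follow? The angle C1-H1-O5 is 174° at the transition state. What do the atoms that stay on the metal do? Rh3-N6 stands at 2.21 Å at the saddle, against 2.17 Å in the first minimum and 2.23 Å in the second minimum. Rh3-O4 is 2.04 Å in the first minimum, 2.08 Å at the saddle and 2.14 Å in the second minimum. The angle N6-Rh3-C1 is 79° at the transition state and 79° in the second minimum.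

Last come the energies. OrbMol v2 was fitted to ωB97M-V/def2-TZVPD, and a small network taught at that level on like steps corrected its electronic energies. Zero-point energy is missing from the electronic energies, while a hydrogen moves in this step. Gas-phase electronic energy is meant, counted from the starting minimum. This step has a 13.1 kcal/mol barrier. The barrier is that of one starting conformer. The end lies 1.4 kcal/mol above the start, which leaves a return barrier of 11.7 kcal/mol.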